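`[N-:6]=[N+:8]=[O:7].Fc1c(F)c(F)c([C:2]#[CH:3])c(F)c1F`

Two bonds have to be made in this step, O7-C2 and N6-C3, and the drawing marks no bond as broken outright. The step runs `[N-:6]=[N+:8]=[O:7].Fc1c(F)c(F)c([C:2]#[CH:3])c(F)c1F>>Fc1c(F)c(F)c(-[c:2]2[o:7][n:8][n:6][cH:3]2)c(F)c1F`. As drawn, from left to right, this step is a 1,3-dipolar cycloaddition of nitrous oxide to an alkyne.

Take the two structures in turn. In nitrous oxide, `[N-:6]=[N+:8]=[O:7]`, the three atoms form a chain with N8 in the middle, carrying the formal positive charge; N6 stands at one end with the formal negative charge, and O7 stands at the other. In the alkyne, `Fc1c(F)c(F)c([C:2]#[CH:3])c(F)c1F`, C2 and C3 are joined by the triple bond; C2 carries the benzene ring with its five fluorine atoms, and C3 carries one hydrogen. The two ends of the chain are the atoms that must bond: O7 goes to C2 and N6 goes to C3. A ring of five atoms closes, `Fc1c(F)c(F)c(-[c:2]2[o:7][n:8][n:6][cH:3]2)c(F)c1F`, in the order C2, O7, N8, N6, C3. The hydrogen stays on C3 and the fluorinated ring stays on C2. The drawing leaves two matters open: where on the path the energy peaks, and in what order the two new bonds grow.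

The computed path takes up both matters. Unless something else is named, barriers are counted from the complex of the two partners and given in electronic energy, in the gas phase, at B3LYP-D3(BJ)/def2-SVP. Charges are IAO charges and bond orders are Wiberg bond orders in the IAO basis.

Take the atoms O7 and C2 and the atoms N6 and C3: once 2% of the stretch of the path in which the bonds change lies behind, the electronic energy at B3LYP-D3(BJ)/def2-SVP in the gas phase has come to 17.1 kcal/mol above the complex of the two partners; O7-C2 measures 2.48 Å (bond order 0.05), N6-C3 measures 2.33 Å (0.08).

Where does the transition state lie? The transition state lies at 31% of the stretch of the path in which the bonds change. The climb to it is a barrier that comes to 28.0 kcal/mol above the complex of the two partners, in electronic energy at B3LYP-D3(BJ)/def2-SVP in the gas phase. Beside it stands a barrier that comes to 32.6 kcal/mol above the complex of the two partners, in electronic energy at ωB97M-V/def2-TZVP//B3LYP-D3(BJ)/def2-SVP in the gas phase.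

How far along their change do the forming bonds stand at the transition state? At the transition state the two forming bonds stand, on average, at 27% of their change in bond order; under 40% counts as early and over 60% as late, so it is early; the per cent of the stretch measures something else, the place on the way.

Do O7-C2 and N6-C3 change together or one after the other? Along the path O7-C2 lags behind N6-C3. N6-C3 reaches half of its change at 43% of the stretch of the path in which the bonds change, and O7-C2 reaches half of its change at 63% of that stretch. Along the path the bonds change in one stage.

Look again at O7-C2 and N6-C3: once 77% of the stretch of the path in which the bonds change lies behind, the electronic energy at B3LYP-D3(BJ)/def2-SVP in the gas phase has come to 5.8 kcal/mol below the complex of the two partners; O7-C2 measures 1.75 Å (bond order 0.78), N6-C3 measures 1.45 Å (1.11).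

The point at 77% of that stretch is not the path's end: its energy stands 32.9 kcal/mol above the minimum at the product end of the path. The calculation gives a reaction energy that comes to -38.7 kcal/mol between the minima at the two ends of the path, in electronic energy at B3LYP-D3(BJ)/def2-SVP in the gas phase.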